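To see which bonds have to be made and broken, with every reacting atom labelled, begin with the reaction as drawn: `COC(=O)c1ccc(/[C:5]([CH:6]=[CH2:2])=[CH:8]/[CH:9]=[C:1]=O)cc1>>COC(=O)c1ccc([C:5]2=[CH:6][CH2:2][C:1](=O)[CH:9]=[CH:8]2)cc1`. The step drawn here, read from left to right, is a six-electron ring closure of a dienylketene to a cyclohexa-2,4-dienone. C1-C2 is the one new bond on the product side, and no two atoms that are joined on the left come apart on the right. The molecule on the left is an open chain. A vinyl group, made up of C6 and C2, hangs on C5, and C5 is double-bonded to C8. C8 is singly bonded to C9, and C9 is double-bonded to the ketene carbon C1. The two ends of this chain are C2, a methylene end with two hydrogens, and C1, which carries oxygen and no hydrogen. The molecule on the right is a cyclic ketone, with a six-membered all-carbon ring attached to a benzene ring. C1 is its carbonyl carbon. The remaining changes are all between double and single bonds. C6-C2 drops to a single bond. C5-C6 rises to a double bond. C8-C5 drops to a single bond. C9-C8 rises to a double bond. C1-C9 drops to a single bond. C5 bears the benzene ring and no hydrogen, and that ring has a methyl ester group para to C5. C6, C8 and C9 each carry one hydrogen on both sides of the arrow.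
A reaction energy is the difference between the minima at the two ends of the path; one set of geometries, optimised at B3LYP-D3(BJ)/def2-SVP, serves both levels; electronic energies in the gas phase are used throughout. The reaction energy of this step is -28.0 kcal/mol at B3LYP-D3(BJ)/def2-SVP, -25.7 kcal/mol at B3LYP-D3(BJ)/def2-TZVP; the shift is +2.3 kcal/mol. Within the class, over 67 counted steps, the shift has its median at +2.7 kcal/mol; +2.2 kcal/mol to +3.1 kcal/mol holds eight of ten; this step, one of those counted, lies inside that span. For a further step of this class, add 2.7 kcal/mol to the value at B3LYP-D3(BJ)/def2-SVP, and the result estimates that step's reaction energy at B3LYP-D3(BJ)/def2-TZVP, allowing 0.5 kcal/mol, as far as that span reaches from the median; the margin is on the shift between the two levels alone, not on how accurate either level is. This step by the rule: -28.0 kcal/mol plus 2.7 kcal/mol comes to -25.3 kcal/mol; the value computed at B3LYP-D3(BJ)/def2-TZVP is -25.7 kcal/mol; the two values lie 0.4 kcal/mol apart, inside the margin.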